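`C[C:4](C)(/[CH:3]=[CH:2]/c1cccnc1)[O:5][C:1]#[N:8]`

Let's begin with the left end of the board. C4 carries two methyl groups, has no hydrogen, and is bonded to O5 and to C3. O5 carries the cyano group, with C1 triple-bonded to N8. Next to C4 stands a double bond between C3 and C2, each of which carries one hydrogen, and C2 also carries a pyridine ring. We write the whole step out: `C[C:4](C)(/[CH:3]=[CH:2]/c1cccnc1)[O:5][C:1]#[N:8]>>C[C:4](C)=[CH:3][C@H:2](c1cccnc1)[N:8]=[C:1]=[O:5]`. Reading across, N8-C2 forms and O5-C4 breaks. C1-O5 rises to a double bond, C4-C3 rises to a double bond, and C3-C2 drops to a single bond. On the right, C2 holds the pyridine ring, one hydrogen, N8 and C3, while C1 is double-bonded to both N8 and O5. As drawn, from left to right, this step is a [3,3]-sigmatropic rearrangement of an allylic cyanate or thiocyanate to an isocyanate or isothiocyanate. At the transition state the reacting atoms N8, C1, O5, C4, C3 and C2 form a ring of six atoms.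

So what do we mean when we say "the barrier" of this saddle point? How high is it, and from which minimum do we count? How far does the number move when we keep the geometries and change the level? What does a surrounding medium do to it?

We fix our convention now: energies are given in electronic energy at ωB97M-V/def2-TZVP//B3LYP-D3(BJ)/def2-SVP in the gas phase and a barrier is counted from the reactant at its lowest located minimum, unless something else is named. On that convention, the calculation finds for this step a barrier of 14.4 kcal/mol at ωB97M-V/def2-TZVP//B3LYP-D3(BJ)/def2-SVP in the gas phase, in electronic energy, above the reactant at its lowest located minimum.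

Only one molecule goes in, so the zero belongs to that molecule alone. The minimum at the reactant end of the path is a starting point of its own. Counted from there, the computed step has a barrier of 14.4 kcal/mol at ωB97M-V/def2-TZVP//B3LYP-D3(BJ)/def2-SVP in the gas phase, in electronic energy, above the minimum at the reactant end of the path.

Now we turn to the level of theory and leave the structures alone. In the calculation, keeping the structures of the saddle point and of the minima on both sides as B3LYP-D3(BJ)/def2-SVP gave them, the barrier in electronic energy above the reactant at its lowest located minimum in the gas phase is 8.6 kcal/mol at B3LYP-D3(BJ)/def2-SVP, 12.8 kcal/mol at ωB97X-D/6-311+G(d,p), 15.6 kcal/mol at ωB97X-D/def2-SVP, 13.5 kcal/mol at ωB97X-D/def2-TZVP and 14.4 kcal/mol at ωB97M-V/def2-TZVP. Let's take the shifts one at a time against the level that produced the geometries. For this saddle point, set against B3LYP-D3(BJ)/def2-SVP, ωB97X-D/def2-SVP//B3LYP-D3(BJ)/def2-SVP raises the barrier, counted from the reactant at its lowest located minimum, by 7.0 kcal/mol; both barriers are in electronic energy in the gas phase. Alongside it, set against B3LYP-D3(BJ)/def2-SVP, ωB97X-D/6-311+G(d,p)//B3LYP-D3(BJ)/def2-SVP raises the barrier, counted from the reactant at its lowest located minimum, by 4.2 kcal/mol; both barriers are in electronic energy in the gas phase. Finally in this row, set against B3LYP-D3(BJ)/def2-SVP, ωB97X-D/def2-TZVP//B3LYP-D3(BJ)/def2-SVP raises the barrier, counted from the reactant at its lowest located minimum, by 4.9 kcal/mol; both barriers are in electronic energy in the gas phase.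

We come to the media, with two continuum models for each of two solvents. For the one solvent, going from the gas phase to a conductor-like polarizable continuum model of toluene at B3LYP-D3(BJ)/def2-SVP, in electronic energy, moves the barrier, counted from the reactant at its lowest located minimum, by 0.8 kcal/mol: the two values count as about the same. With its second model, going from the gas phase to the SMD (solvation model based on density) continuum model of toluene at B3LYP-D3(BJ)/def2-SVP, in electronic energy, moves the barrier, counted from the reactant at its lowest located minimum, by 1.0 kcal/mol: the two values count as about the same. Turning to the other solvent, going from the gas phase to a conductor-like polarizable continuum model of acetonitrile at B3LYP-D3(BJ)/def2-SVP, in electronic energy, lowers the barrier, counted from the reactant at its lowest located minimum, by 1.6 kcal/mol. With its second model, going from the gas phase to the SMD (solvation model based on density) continuum model of acetonitrile at B3LYP-D3(BJ)/def2-SVP, in electronic energy, lowers the barrier, counted from the reactant at its lowest located minimum, by 2.0 kcal/mol.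

Where does the step lead? The path shows a reaction energy of -24.7 kcal/mol at B3LYP-D3(BJ)/def2-SVP in the gas phase, in electronic energy, between the minima at the two ends of the path. The path also shows a reaction energy of -21.0 kcal/mol at ωB97M-V/def2-TZVP//B3LYP-D3(BJ)/def2-SVP in the gas phase, in electronic energy, between the minima at the two ends of the path.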